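Which bonds have to be made and broken in `COc1cccc([C@@H:3]([CH3:8])[O:9][CH:7]=[O:4])c1>>COc1cccc([CH:3]=[CH2:8])c1.[O:9]=[CH:7][OH:4]`?

As drawn, from left to right, this step is an ester pyrolysis (syn elimination of an acid from a carboxylic or carbonic ester).

The new bond is H8-O4, and the bonds that are gone are H8-C8 and C3-O9. H8 passes from C8 to O4.

What are the molecules on each side? The left side is one molecule, `COc1cccc([C@@H:3]([CH3:8])[O:9][CH:7]=[O:4])c1`, a formate ester: O9 joins C3 to the formyl carbon C7, and C7 carries O4 by a double bond and one hydrogen. The right side holds two molecules: `C=Cc1cccc(OC)c1`, a styrene with a methoxy group on its ring, and `O=CO`, formic acid.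

What becomes of the links between the reacting atoms? C8-C3 rises to a double bond, and C8 is the methylene end of the new vinyl group. O9-C7 rises to a double bond, and C7-O4 drops to a single bond. In the acid, O9 is the carbonyl oxygen and O4 is the hydroxyl oxygen.

What sits at the reacting atoms? In the ester, C3 is a stereocentre and carries the aryl ring, one hydrogen, C8 and O9. The methoxy group stands meta to C3 on that ring. C8 is a methyl carbon, with H8 among its three hydrogens.

All energies are electronic energies in the gas phase; each reaction energy is taken between the separate, relaxed molecules of the two sides; both levels are run on one set of geometries, from B3LYP-D3(BJ)/def2-SVP.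

At B3LYP-D3(BJ)/def2-SVP this step's reaction energy is 19.6 kcal/mol; at ωB97M-V/def2-TZVP it is 18.0 kcal/mol, a shift of -1.6 kcal/mol.

Within the class, over 220 counted steps, the median shift is -2.0 kcal/mol, with eight of ten between -3.3 kcal/mol and -0.9 kcal/mol; this step is among those counted and lies inside that span.

For a further step of this class, the class's rule gives its reaction energy at ωB97M-V/def2-TZVP as the one at B3LYP-D3(BJ)/def2-SVP less 2.0 kcal/mol, with a margin of 1.3 kcal/mol, that span's farthest reach from its median; the margin is on the shift between the two levels alone, not on how accurate either level is.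

This step by the rule: 19.6 kcal/mol less 2.0 kcal/mol comes to 17.6 kcal/mol, against 18.0 kcal/mol at ωB97M-V/def2-TZVP; the difference, 0.4 kcal/mol, is inside the margin.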